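`COC[N:8]=[N+:3]=[N-:7].COB(OC)/[CH:4]=[CH:9]/C`

Start with the ring of five atoms in which the bonds change: N8, N3 and N7 of the azide chain, then C4 and C9 of the alkene. The reaction as drawn is `COC[N:8]=[N+:3]=[N-:7].COB(OC)/[CH:4]=[CH:9]/C>>COC[N:8]1[N:3]=[N:7][C@@H:4](B(OC)OC)[C@@H:9]1C`. As drawn, from left to right, this step is a 1,3-dipolar cycloaddition of an azide to an alkene.

Take the two partners as a synthetic chemist takes them, one group at a time. The azide carries a methoxymethyl group on N8, and N7 is its free end. As drawn, N8 is double bonded to N3 and N3 is double bonded to N7, with the plus charge on N3 and the minus charge on N7. The alkene has C4 and C9 joined by a double bond, and each of these carbons holds one hydrogen. C4 carries a boron with two methoxy groups on it, and C9 carries a methyl group.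

The drawing joins N8 to C9 and N7 to C4, so the methyl-bearing carbon ends up on the substituted nitrogen and the boron-bearing carbon on the free end of the azide. Two bonds form, N8-C9 and N7-C4. N8-N3 drops to a single bond, and C9-C4 drops to a single bond. The product has a five-membered ring of three nitrogens and two carbons, and it is drawn with no formal charges.

Now the ground rules for the numbers. The setting, unless another is named: electronic energy, B3LYP-D3(BJ)/def2-SVP, the gas phase, with a barrier measured from the complex of the two partners. By bond order is meant the Wiberg bond order in the IAO basis, by charge the IAO charge.

Begin the walk along the path with the gaps N8-C9 and N7-C4. 2% into the stretch of the path in which the bonds change, the electronic energy at B3LYP-D3(BJ)/def2-SVP in the gas phase stands at 7.7 kcal/mol above the complex of the two partners; N8-C9 is 2.49 Å long (bond order 0.07), N7-C4 is 2.68 Å long (0.05).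

Where does the transition state lie? The transition state is reached at 44% of the stretch of the path in which the bonds change.

How high does it stand? The calculation puts the climb at a 15.9 kcal/mol barrier at B3LYP-D3(BJ)/def2-SVP in the gas phase, in electronic energy, above the complex of the two partners. Beside it stands a 20.5 kcal/mol barrier at ωB97M-V/def2-TZVP//B3LYP-D3(BJ)/def2-SVP in the gas phase, in electronic energy, above the complex of the two partners.

How far have the forming bonds come at that point? Early or late is judged here by the bond orders: on average the two forming bonds have come 35% of their way at the transition state (early under 40%, late over 60%), which makes it early; the place on the way, in per cent of the stretch, is a second measure. Along the path the bonds change in one stage.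

Stepping on along the path, take N8-C9 and N7-C4 once more. 49% into the stretch of the path in which the bonds change, the electronic energy at B3LYP-D3(BJ)/def2-SVP in the gas phase stands at 15.6 kcal/mol above the complex of the two partners; N8-C9 is 2.03 Å long (bond order 0.42), N7-C4 is 2.17 Å long (0.39).

At 49% of that stretch the path is not yet at its end: the energy there lies 35.0 kcal/mol above the minimum at the product end of the path. The step as a whole comes out with a reaction energy of -19.4 kcal/mol at B3LYP-D3(BJ)/def2-SVP in the gas phase, in electronic energy, between the minima at the two ends of the path.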